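What can be trusted before any number is in? Only the drawing. The diene `[CH2:9]=[CH:6][C:4](=[CH2:7])Br` carries bromine on C4, and it meets an aldehyde in both members: `O=CCc1ccc(Cl)cc1` in the 4-chlorophenyl member, `O=CCCc1ccccc1` in the benzyl member. The whole reaction of the 4-chlorophenyl member is drawn as `Br[C:4]([CH:6]=[CH2:9])=[CH2:7].Clc1ccc(C[CH:8]=[O:1])cc1>>Clc1ccc(C[C@H:8]2[CH2:9][CH:6]=[C:4](Br)[CH2:7][O:1]2)cc1`. Two bonds must form, C9-C8 and C7-O1, and the carbonyl of C8 and O1 becomes part of a ring of six atoms in the product. Where does the change sit? C8 gains a bond, and in both members a methylene group stands next to it. The change lies on that methylene, beyond the reacting atoms: a 4-chlorophenyl group in one member, a benzyl group in the other. So the reacting atoms are drawn alike, and the question is what a change at that distance can do to a barrier.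

The forecaster reasoned that an aryl ring close to the carbonyl would pull electron density from C8 and that a chlorine on the ring would strengthen the pull. Moving the ring one bond away and removing the chlorine should dilute that pull. The forecaster expected bond formation to begin at C9-C8 with attack of the diene on C8. A more electrophilic C8 should therefore give the 4-chlorophenyl member the lower barrier. The forecaster judged these effects small, and it expected a narrow gap between the two.

What follows is electronic energy at ωB97M-V/def2-TZVP on geometries from B3LYP-D3(BJ)/def2-SVP in the gas phase, with each barrier counted from the separated molecules, wherever nothing else is named. On the order of the two members, the blind forecast that the 4-chlorophenyl member would have the lower barrier holds: the barrier in electronic energy above the separated molecules at ωB97M-V/def2-TZVP//B3LYP-D3(BJ)/def2-SVP in the gas phase for the 4-chlorophenyl member, 25.4 kcal/mol, is lower than that for the benzyl member, 27.5 kcal/mol. The blind forecast of 1.3 kcal/mol for the gap by which the 4-chlorophenyl member would lie below the other, both barriers taken in electronic energy above the separated molecules at ωB97M-V/def2-TZVP//B3LYP-D3(BJ)/def2-SVP in the gas phase, came out 0.8 kcal/mol too small, which counts as a hit. What does the one change do to the barrier? The barrier in electronic energy above the separated molecules at ωB97M-V/def2-TZVP//B3LYP-D3(BJ)/def2-SVP in the gas phase of the 4-chlorophenyl member lies 2.1 kcal/mol below that of the benzyl member.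

A gap in energy leaves the saddle point itself to be looked at. By bond order is meant the Wiberg bond order in the IAO basis, by charge the IAO charge, at B3LYP-D3(BJ)/def2-SVP. The change stands near C8, and the bonds to ask about are C9-C8 at that carbon and C7-O1 at the other end. What has to be known is how far each has come, what charge sits on the reacting atoms, and how evenly the bonds change. The two members are about the same in the mean share of their change in bond order that the two forming bonds have made, the charge on C9, the charge on C7, the charge on C8, the charge on O1 and the synchronicity, all at the transition state. Where does each saddle point stand along the path? The transition state is central in both members. And where does the step end? The reaction energy in electronic energy between the separate, relaxed molecules of the two sides at ωB97M-V/def2-TZVP//B3LYP-D3(BJ)/def2-SVP in the gas phase for the benzyl member, -29.7 kcal/mol, and that for the 4-chlorophenyl member, -29.9 kcal/mol, are about the same. What of the barriers from the method that supplied the geometries? The barrier in electronic energy above the separated molecules at B3LYP-D3(BJ)/def2-SVP in the gas phase for the benzyl member, 21.8 kcal/mol, is higher than that for the 4-chlorophenyl member, 19.4 kcal/mol.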